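`Br[c:8]1[cH:1][cH:9]o[cH:3]1.CC(=O)/[CH:4]=[CH:2]/Cl`

Six atoms carry all the change: C9, C1, C8 and C3 from the furan, C4 and C2 from the enone, and at the saddle point these reacting atoms form a ring of six. Writing the whole thing down so I can find the labels again: `Br[c:8]1[cH:1][cH:9]o[cH:3]1.CC(=O)/[CH:4]=[CH:2]/Cl>>CC(=O)[C@@H:4]1[C@H:3]2O[C@H:9]([CH:1]=[C:8]2Br)[C@H:2]1Cl`.

The diene is `Br[c:8]1[cH:1][cH:9]o[cH:3]1`. Its ring oxygen links C9 and C3, and the bromine stands on C8, next to C3. The partner is `CC(=O)/[CH:4]=[CH:2]/Cl`, with the acetyl group on C4 and the chlorine on C2.

Reading the drawn structures, two new bonds close the ring. C9-C2 forms, which joins the unsubstituted side of the furan to the carbon that bears chlorine. C3-C4 forms, which joins the carbon beside the bromine to the carbon that bears the acetyl group. Inside the old furan, C9-C1 drops to a single bond, C8-C3 drops to a single bond, and C1-C8 rises to a double bond. In the enone, C2-C4 drops to a single bond. The product `CC(=O)[C@H:4]1[C@H:2](Cl)[C@H:9]2[CH:1]=[C:8](Br)[C@@H:3]1O2` is a bicycle with the oxygen as a bridge between C9 and C3. The transition state is endo, with the enone s-cis.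

Geometries: the saddle point and the minima on both sides were optimised at B3LYP-D3(BJ)/def2-SVP, medium gas phase. All other levels are single points on those structures.

Questions to keep open while reading on. How high is the barrier at the geometry's own level? What does each of the other four levels give for the same saddle point? By how much does each differ from the starting value?

Convention for everything below: energies are given in electronic energy at B3LYP-D3(BJ)/def2-SVP in the gas phase, unless something else is named, and a barrier is counted from the separated molecules.

Barriers, all five side by side: on the geometries optimised at B3LYP-D3(BJ)/def2-SVP, the saddle point's and those of the minima on both sides, the barrier in electronic energy above the separated molecules in the gas phase comes to 14.5 kcal/mol at B3LYP-D3(BJ)/def2-SVP, 24.8 kcal/mol at B3LYP/6-31G(d), 18.1 kcal/mol at B3LYP-D3(BJ)/def2-TZVP, 18.6 kcal/mol at M06-2X/def2-TZVP and 21.3 kcal/mol at ωB97X-D/def2-TZVP.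

Reaction energies next, same order. The geometry's own level yields a reaction energy of -11.5 kcal/mol in electronic energy between the separate, relaxed molecules of the two sides at B3LYP-D3(BJ)/def2-SVP in the gas phase. Next comes a reaction energy of -3.3 kcal/mol in electronic energy between the separate, relaxed molecules of the two sides at B3LYP/6-31G(d)//B3LYP-D3(BJ)/def2-SVP in the gas phase. Then there is a reaction energy of -7.3 kcal/mol in electronic energy between the separate, relaxed molecules of the two sides at B3LYP-D3(BJ)/def2-TZVP//B3LYP-D3(BJ)/def2-SVP in the gas phase. The fourth entry is a reaction energy of -12.3 kcal/mol in electronic energy between the separate, relaxed molecules of the two sides at M06-2X/def2-TZVP//B3LYP-D3(BJ)/def2-SVP in the gas phase. The fifth is a reaction energy of -12.7 kcal/mol in electronic energy between the separate, relaxed molecules of the two sides at ωB97X-D/def2-TZVP//B3LYP-D3(BJ)/def2-SVP in the gas phase.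

Now the shifts against the geometry's own level, again in that order. In electronic energy in the gas phase, the change from B3LYP-D3(BJ)/def2-SVP to B3LYP/6-31G(d)//B3LYP-D3(BJ)/def2-SVP raises the barrier, counted from the separated molecules, by 10.3 kcal/mol. In electronic energy in the gas phase, the change from B3LYP-D3(BJ)/def2-SVP to B3LYP-D3(BJ)/def2-TZVP//B3LYP-D3(BJ)/def2-SVP raises the barrier, counted from the separated molecules, by 3.7 kcal/mol. In electronic energy in the gas phase, the change from B3LYP-D3(BJ)/def2-SVP to M06-2X/def2-TZVP//B3LYP-D3(BJ)/def2-SVP raises the barrier, counted from the separated molecules, by 4.1 kcal/mol. In electronic energy in the gas phase, the change from B3LYP-D3(BJ)/def2-SVP to ωB97X-D/def2-TZVP//B3LYP-D3(BJ)/def2-SVP raises the barrier, counted from the separated molecules, by 6.8 kcal/mol.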